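I start at the reactant end, with the two partners as drawn and every bond still as written on the left. The whole step reads `C[N+:6](=[CH2:8])[CH2-:5].Fc1cccc([C:7]#[CH:1])c1>>C[N:6]1[CH2:8][CH:1]=[C:7](c2cccc(F)c2)[CH2:5]1`. As drawn, from left to right, this step is a 1,3-dipolar cycloaddition of an azomethine ylide to an alkyne.

I take the azomethine ylide, `C[N+:6](=[CH2:8])[CH2-:5]`, atom by atom. N6 carries a methyl group and the formal positive charge. C8 is a methylene end, double-bonded to N6. C5 is the other methylene end, singly bonded to N6, and it carries the formal negative charge. Those are the three atoms of the ylide that matter to me.

Now the alkyne, `Fc1cccc([C:7]#[CH:1])c1`. C1 is the terminal carbon and keeps its hydrogen. C7 bears the aromatic ring, and the fluorine stands meta to that attachment. C1-C7 is drawn as a triple bond.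

I read the right side, `C[N:6]1[CH2:8][CH:1]=[C:7](c2cccc(F)c2)[CH2:5]1`. C8 is now joined to C1, and C5 is now joined to C7. That gives me two new bonds, C8-C1 and C5-C7. Nothing is drawn as breaking outright. C8-N6 drops to a single bond. C1-C7 is drawn double on this side. N6, C8, C1, C7 and C5 make a ring of five atoms, and both formal charges are gone. I have the atoms straight, so I turn to the path.

Where does the transition state lie? The transition state comes at 17% of the stretch of the path in which the bonds change. The path has a single stage.

I fix my terms here. Energies are given in electronic energy at B3LYP-D3(BJ)/def2-SVP in the gas phase, unless something else is named, and a barrier is counted from the complex of the two partners. Also, by bond order is meant the Wiberg bond order in the IAO basis.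

How high is the transition state? The calculation gives a barrier of 1.4 kcal/mol in electronic energy above the complex of the two partners at B3LYP-D3(BJ)/def2-SVP in the gas phase. Beside it stands a barrier of 2.8 kcal/mol in electronic energy above the complex of the two partners at ωB97M-V/def2-TZVP//B3LYP-D3(BJ)/def2-SVP in the gas phase.

How far have the two forming bonds come at the transition state? The two forming bonds have made 14% of their change in bond order at the transition state, on average: by that measure (under 40% early, over 60% late) it is early; where it lies on the way, in per cent of the stretch, is another measure.

I keep my eye on C1, the carbon with the hydrogen, and on C7, the carbon with the ring. 25% into the stretch of the path in which the bonds change, the electronic energy at B3LYP-D3(BJ)/def2-SVP in the gas phase stands at 1.0 kcal/mol above the complex of the two partners; C8-C1 is 2.36 Å long (bond order 0.29), C5-C7 is 2.59 Å long (0.18).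

I stay with the same two bonds, C8-C1 and C5-C7, and move on to the far stretch of the path. 98% into that stretch the energy stands at -65.0 kcal/mol; C8-C1 is 1.55 Å long (bond order 0.99), C5-C7 is 1.58 Å long (0.94). Still, at 98% of that stretch the path is not yet at its end: the energy there lies 15.9 kcal/mol above the minimum at the product end of the path. The step has a reaction energy in electronic energy between the minima at the two ends of the path at B3LYP-D3(BJ)/def2-SVP in the gas phase that comes to -80.9 kcal/mol.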